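`CCOc1ccc[n:8]c1.C1CC1[CH2:6][Cl:1]`

The nitrogen N8 of `CCOc1cccnc1` is a ring atom, and the ethoxy group stands on the ring carbon two bonds away from it. In `[Cl:1][CH2:6]C1CC1` the methylene carbon C6 carries the chlorine Cl1 and is joined to a cyclopropyl ring. The reaction as drawn is `CCOc1ccc[n:8]c1.C1CC1[CH2:6][Cl:1]>>CCOc1ccc[n+:8]([CH2:6]C2CC2)c1.[Cl-:1]`. As drawn, from left to right, this step is a Menshutkin-type alkylation of an azine at nitrogen by an alkyl halide. The new bond N8-C6 forms and C6-Cl1 breaks, which leaves a formal positive charge on N8 and a chloride ion beside the cation.

From these structures the forecaster pictured N8 attacking C6 from the side opposite the chlorine. The forecaster reasoned that branching at the ring carbon next to C6 would put the barrier above that of a plain methyl or ethyl chloride. The forecaster expected the bent bonds of the cyclopropyl ring to donate some electron density toward C6 and to offset part of that cost. The ethoxy group should withdraw inductively through oxygen and leave N8 a slightly weaker nucleophile than the nitrogen of unsubstituted pyridine. Chloride was thought to be a moderate leaving group. For the end of the step, the forecaster expected a downhill reaction in polar surroundings. The forecaster reasoned that the gain from solvating the separated ions would outweigh the loss of the carbon-chlorine bond.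

The level is ωB97M-V/def2-TZVP//B3LYP-D3(BJ)/ma-def2-SVP (with p functions on hydrogen) in a conductor-like polarizable continuum model of acetonitrile and the energies are given in electronic energy, unless something else is named; a barrier is counted from the separated molecules; the geometries were optimised in that medium too. Counted that way, the saddle point stands at a barrier of 18.9 kcal/mol in electronic energy above the separated molecules at ωB97M-V/def2-TZVP//B3LYP-D3(BJ)/ma-def2-SVP (with p functions on hydrogen) in a conductor-like polarizable continuum model of acetonitrile. As for the height of this climb, the blind forecast of 27.0 kcal/mol for the barrier in electronic energy above the separated molecules at ωB97M-V/def2-TZVP//B3LYP-D3(BJ)/ma-def2-SVP (with p functions on hydrogen) in a conductor-like polarizable continuum model of acetonitrile was 8.1 kcal/mol too high.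

That count starts from two molecules apart, and a second starting point exists. The two partners also form a complex, the minimum at the reactant end of the path. From this complex the count comes to a barrier of 20.6 kcal/mol in electronic energy above the complex of the two partners at ωB97M-V/def2-TZVP//B3LYP-D3(BJ)/ma-def2-SVP (with p functions on hydrogen) in a conductor-like polarizable continuum model of acetonitrile. The same comparison of the two zeros can be made with the functional that produced the geometries. Counted from the complex of the two partners the barrier in electronic energy at B3LYP-D3(BJ)/ma-def2-SVP (with p functions on hydrogen) in a conductor-like polarizable continuum model of acetonitrile is 2.7 kcal/mol higher than counted from the separated molecules. One caution: in a basis of this size each partner borrows the other's basis functions once the two are close, which lowers the complex and the transition state by a few kcal/mol against the separated molecules (basis-set superposition).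

The next thing to vary is the method behind the energy, with the geometries left alone. Keeping the structures of the saddle point and of the minima on both sides as B3LYP-D3(BJ)/ma-def2-SVP (with p functions on hydrogen) gave them, the barrier in electronic energy above the separated molecules in a conductor-like polarizable continuum model of acetonitrile is 10.4 kcal/mol at B3LYP-D3(BJ)/ma-def2-SVP (with p functions on hydrogen), 17.8 kcal/mol at PBE0-D3(BJ)/def2-TZVP, 18.6 kcal/mol at ωB97X-D/def2-TZVP and 18.9 kcal/mol at ωB97M-V/def2-TZVP.

The path then leads to the pyridinium cation and chloride. The step has a reaction energy in electronic energy between the minima at the two ends of the path at ωB97M-V/def2-TZVP//B3LYP-D3(BJ)/ma-def2-SVP (with p functions on hydrogen) in a conductor-like polarizable continuum model of acetonitrile that comes to -15.6 kcal/mol. The same step shows a reaction energy in electronic energy between the minima at the two ends of the path at B3LYP-D3(BJ)/ma-def2-SVP (with p functions on hydrogen) in a conductor-like polarizable continuum model of acetonitrile that comes to -23.2 kcal/mol. The calculation yields a reaction energy in electronic energy between the separate, relaxed molecules of the two sides at ωB97M-V/def2-TZVP//B3LYP-D3(BJ)/ma-def2-SVP (with p functions on hydrogen) in a conductor-like polarizable continuum model of acetonitrile that comes to -10.8 kcal/mol. The blind forecast of -10.0 kcal/mol for the reaction energy in electronic energy between the separate, relaxed molecules of the two sides at ωB97M-V/def2-TZVP//B3LYP-D3(BJ)/ma-def2-SVP (with p functions on hydrogen) in a conductor-like polarizable continuum model of acetonitrile was 0.8 kcal/mol too high, which counts as a hit.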